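`O=[C:7]1[O:1][CH2:4][CH:5]=[CH:2][C@H:9]1C(F)F>>O=[C:7]=[O:1].FC(F)/[CH:9]=[CH:2]\[CH:5]=[CH2:4]`

`O=[C:7]1[O:1][CH2:4][CH:5]=[CH:2][C@@H:9]1c1ccoc1>>O=[C:7]=[O:1].c1cc(/[CH:9]=[CH:2]\[CH:5]=[CH2:4])co1`

Taken from left to right as drawn, the one reaction is a retro-hetero-Diels-Alder loss of carbon dioxide from a 3,6-dihydro-2-pyranone to a diene and so is the other.

In both the difluoromethyl member and the 3-furyl member, the left-hand side is one molecule, a six-membered ring of C7, O1, C4, C5, C2 and C9, and the right-hand side is two molecules, carbon dioxide and an open-chain diene. On the left, C7 is a carbonyl carbon bonded to the ring oxygen O1 and to C9; C4 is a methylene carbon between O1 and C5; a double bond joins C5 and C2; C9 carries one hydrogen and the varied group. Two bonds are gone on the right-hand side: C9-C7 breaks and C4-O1 breaks. C7, O1 and the carbonyl oxygen make up carbon dioxide, in which O1-C7 rises to a double bond. C9, C2, C5 and C4 make up the diene: C9-C2 rises to a double bond, C5-C4 rises to a double bond, and C2-C5 drops to a single bond. The one group changed is the group on C9: difluoromethyl in the difluoromethyl member, 3-furyl in the 3-furyl member. On the left-hand side it stands on an atom whose bonds change, the ring carbon shared by C9-C7 and C9-C2; on the right-hand side it stands on that same atom, a terminal carbon of the diene.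

At neither level is a structure relaxed again: reactants and products stand as optimised at B3LYP-D3(BJ)/def2-SVP; neither the kind of energy nor the medium changes: each number is an electronic reaction energy in the gas phase; right-hand side less left-hand side, taken between the separate, relaxed molecules of the two sides: that is either member's reaction energy; a difference of 1.0 kcal/mol or less is too close to call; above that, the lower reaction energy is the more negative or less positive one.

The reaction energies at B3LYP-D3(BJ)/def2-SVP are 3.4 kcal/mol (the difluoromethyl member) and -2.7 kcal/mol (the 3-furyl member): the 3-furyl member is lower in reaction energy by 6.1 kcal/mol.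

At ωB97M-V/def2-TZVP, 2.2 kcal/mol is computed as the reaction energy of the difluoromethyl member, -0.7 kcal/mol as that of the 3-furyl member; the two differ by 2.9 kcal/mol, with the 3-furyl member the lower.

On paper, the 3-furyl member's reaction forwards and the difluoromethyl member's backwards add up to an exchange, whose energy is the 3-furyl member's reaction energy less the difluoromethyl member's.

As the level changes, the difluoromethyl member's reaction energy shifts by -1.2 kcal/mol, the 3-furyl member's by +2.0 kcal/mol; the difference was -6.1 kcal/mol and becomes -2.9 kcal/mol: a change of 3.2 kcal/mol.

For 387 pairs from 306 reactions of the class, the median sizes are 1.3 kcal/mol for the shift of a reaction energy and 0.4 kcal/mol for the change of a difference; in eight pairs out of ten the change stays at 1.2 kcal/mol or less; a lower member is named at B3LYP-D3(BJ)/def2-SVP in 285 pairs; at ωB97M-V/def2-TZVP that member stays lower in 254, gives way in none, and the call is too close in 31; this pair was itself counted.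

On a further pair from this class, take the difference as it stands at B3LYP-D3(BJ)/def2-SVP and use that value at ωB97M-V/def2-TZVP: eight pairs out of ten stay within 1.2 kcal/mol; the lower member stays the lower in 254 of 285 pairs that can be ranked; single reaction energies are shifted at least twice as much, 1.3 kcal/mol against 0.4 kcal/mol in the median; the counts compare one setting with the other and give no verdict on either level.

In this pair the difference changes by 3.2 kcal/mol, outside the rule's 1.2 kcal/mol; the ranking is the same both times: the 3-furyl member lies lower at B3LYP-D3(BJ)/def2-SVP and at ωB97M-V/def2-TZVP.

How often such an estimate holds was counted on some computed cases of the class; for further cases it may hold less often.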